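Groups on the reacting atoms, straight off the drawing: `CC(C)(C)[S@:7](=O)[O:1][CH2:3][C:9](C)=[CH2:4]>>CC(C)(C)[S:7](=O)([CH2:4][C:9](C)=[CH2:3])=[O:1]`. The step drawn here, read from left to right, is a [2,3] rearrangement of an allyl sulfinate to an allyl sulfone. S7 in the sulfinate carries a tert-butyl group, an unlabelled oxo oxygen and O1, and it is drawn as a stereocentre. O1 ties S7 to C3, a methylene carbon. C3 hangs on C9, which bears a methyl group and a double bond to C4, a methylene end. C9 has no hydrogen on it, and C4 carries two. As drawn, C4-S7 forms and C3-O1 breaks. C9-C3 rises to a double bond, C4-C9 drops to a single bond, and O1-S7 rises to a double bond. At the saddle point the reacting atoms form a ring of five atoms. The sulfone's S7 now bears two doubly bonded oxygens, the tert-butyl group and C4, with no stereo mark left, and C3 is the new methylene end. Counted from the reactant at its lowest located minimum: electronic energies, gas phase, geometries from B3LYP-D3(BJ)/def2-SVP throughout. 38.3 kcal/mol at M06-2X/def2-TZVP, 37.1 kcal/mol at ωB97M-V/def2-TZVP: this step's barrier moves by -1.2 kcal/mol between the two. The median move among 98 steps of its class computed alike is -1.5 kcal/mol; between -1.9 kcal/mol and -1.1 kcal/mol fall eight of ten moves: this step lies inside that span. For a next step of this class computed alike, add the class's median to its barrier at M06-2X/def2-TZVP and allow 0.4 kcal/mol either way for the barrier at ωB97M-V/def2-TZVP: in eight of ten cases or more a counted step stayed within the allowance. Taken as it is, this step's barrier at M06-2X/def2-TZVP misses the one at ωB97M-V/def2-TZVP by 1.2 kcal/mol; adding the median gives 36.8 kcal/mol and leaves 0.3 kcal/mol: within the allowance. The 98 steps counted do not include this step.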